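Which groups sit on the reacting atoms? The drawing settles that much, and it is the one thing here that needs no trust: `[H]/[N:4]=[CH:9]\C.C[N:6]([NH2:3])[CH2:2]N>>C[CH:9]([NH2:4])[CH2:2]N.[H]/[N:3]=[N:6]\C`. N6 carries a methyl group, the nitrogen N3 and the methylene carbon C2. N3 carries two hydrogens, one of them H3. C2 is bonded to N6 on one side and to an amino group on the other. In the second molecule the imine carbon C9 carries a methyl group, and the imine nitrogen N4 carries a hydrogen. On the right of the arrow, C2 and C9 are bonded, the former H3 sits on N4, and N3 and N6 are doubly bonded.

So what must change? Two bonds form, C2-C9 and H3-N4. Two bonds break, C2-N6 and N3-H3. N6-N3 rises to a double bond, and C9-N4 drops to a single bond. The reacting atoms form a ring of six atoms at the transition state.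

What would one expect from these structures alone? The forecaster reasoned that carrying a tetrahedral carbon across the ring would cost more than carrying a hydrogen, because such a carbon could not bridge two partners so easily. It expected the amino group on C2 to help by pushing electron density into that carbon as C2-N6 lengthened. The forecaster thought the imine too modest an acceptor to recover much of the barrier. The forecaster inferred a value for the barrier from these considerations. The forecaster reasoned that C2-N6 would change before C2-C9, since that bond was the weak and assisted one and C2 would need to come close to C9. It expected a step close to thermoneutral or mildly exothermic, so the transition state should sit near the middle of the path. The forecaster pictured all the bond changes as coupled through one cyclic array, so the path should pass through a single transition state in one stage.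

Those are expectations, and each of them needs a number. Before any height can be quoted, the energy needs a definition: what follows is electronic energy at B3LYP-D3(BJ)/def2-SVP in the gas phase wherever nothing else is named, with each barrier counted from the complex of the two partners. The bond orders need one as well: bond orders are Wiberg bond orders in the IAO basis.

The first thing to inspect is the middle of the stretch: the two bonds that form and the two that break, all four at once. 50% into the stretch of the path in which the bonds change, the electronic energy at B3LYP-D3(BJ)/def2-SVP in the gas phase stands at 67.7 kcal/mol above the complex of the two partners; C2-C9 is 2.55 Å long (bond order 0.19), H3-N4 is 1.37 Å long (0.34), C2-N6 is 2.47 Å long (0.36), N3-H3 is 1.18 Å long (0.57).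

Where, among these changes, is the transition state? The transition state lies at 53% of the stretch of the path in which the bonds change. The blind forecast that the transition state would be central holds: judged by how far the bond changes have come, the transition state is central.

What height does that summit have? The calculation arrives at a barrier in electronic energy above the complex of the two partners at B3LYP-D3(BJ)/def2-SVP in the gas phase that comes to 69.6 kcal/mol. Beside it stands a barrier in electronic energy above the complex of the two partners at ωB97M-V/def2-TZVP//B3LYP-D3(BJ)/def2-SVP in the gas phase that comes to 83.4 kcal/mol. On the height itself, the blind forecast of 35.0 kcal/mol for the barrier in electronic energy above the complex of the two partners at B3LYP-D3(BJ)/def2-SVP in the gas phase came out 34.6 kcal/mol too low.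

Do the bonds change together or one after the other? Take the two bonds at C2. C2-N6 reaches half of its change at 39% of the stretch of the path in which the bonds change, and C2-C9 reaches half of its change at 65% of that stretch. Turning to the sequence, the blind forecast that C2-N6 would change before C2-C9 along the path holds: along the path C2-N6 changes before C2-C9. How do these two stand at the summit? At the transition state, C2-C9 is less advanced than C2-N6.

And the hydrogen H3, passing from N3 to N4? N3-H3 reaches half of its change at 52% of the stretch of the path in which the bonds change, and H3-N4 reaches half of its change at 52% of that stretch. Along the path N3-H3 and H3-N4 change together. As for the shape of the whole path, the blind forecast that the path would run in one stage holds: the path runs in one stage.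

Past the summit, the same four bonds deserve a second look. How do they stand at the far edge of the stretch? 99% into the stretch of the path in which the bonds change, the electronic energy at B3LYP-D3(BJ)/def2-SVP in the gas phase stands at 26.3 kcal/mol above the complex of the two partners; C2-C9 is 1.74 Å long (bond order 0.89), H3-N4 is 1.02 Å long (0.85), C2-N6 is 2.75 Å long (0.01), N3-H3 is 1.87 Å long (0.07). At 99% of that stretch the path is not yet at its end: the energy there lies 22.6 kcal/mol above the minimum at the product end of the path. The calculation finds a 3.7 kcal/mol reaction energy in electronic energy between the minima at the two ends of the path at B3LYP-D3(BJ)/def2-SVP in the gas phase.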